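Look at the reacting ends of the left-hand molecule in `CC(C)(CC#N)[C:1]#[CH:5].C[S:6][OH:4]>>CC(C)(CC#N)[C:1](=[CH2:5])[S@:6](C)=[O:4]`: C1 carries a quaternary carbon, and C5 is the terminal alkyne carbon with its one hydrogen.

As drawn, from left to right, this step is a syn addition of a sulfenic acid to an alkyne over five centres, giving the vinyl sulfoxide.

What stands on each side? You have two molecules on the left. One is a terminal alkyne: the quaternary carbon next to C1 bears two methyl groups and a cyanomethyl group. The other is a sulfenic acid, with a methyl group on S6 and a hydroxyl group, O4 with its hydrogen H4, on that same sulfur. You have one molecule on the right, the vinyl sulfoxide.

Which bonds are new on the product side? C5-H4 forms, and C1-S6 forms. Which bond is gone? O4-H4 breaks.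

What do you read at the two alkyne carbons on the right? C5 is a methylene end, with the former H4 beside its original hydrogen. C1 carries S6 as its new substituent, and the C5-C1 triple bond of the left is drawn as a double bond. And at sulfur? The link to O4 is drawn single on the left and double on the right, and the product's sulfur is drawn as a stereocentre with a defined configuration.

Both reaction energies are taken between the separate, relaxed molecules of the two sides, the reactant side's energy being taken off the product side's; the class is one in which two molecules become one; everything here is at B3LYP-D3(BJ)/def2-SVP in the gas phase, the geometries and harmonic frequencies too. This step's reaction energy: -24.4 kcal/mol in electronic energy, -21.6 kcal/mol with zero-point energy; the correction is +2.8 kcal/mol. Every vibration keeps some energy even at absolute zero, its zero-point energy; where two molecules join, part of their translation and rotation turns into new vibrations, which add to the product side's zero-point energy. Across all classes, over 22,029 computed steps in which two molecules become one (none larger than 28 non-hydrogen atoms), the median correction is +4.5 kcal/mol, four in five from +3.4 kcal/mol to +5.6 kcal/mol; for a step whose class is not counted, that gives: electronic reaction energy plus 4.5 kcal/mol, margin 1.1 kcal/mol. That margin comes from the classes counted, most of them cycloadditions, and holds less often outside them. +2.9 kcal/mol is the median correction of 289 counted steps of this one class; four in five of them lie from +2.7 kcal/mol to +3.1 kcal/mol; this step's own correction lies inside that range. With the class known, add 2.9 kcal/mol to a further step's electronic reaction energy to get the one with zero-point energy, with a margin of 0.2 kcal/mol, as far as that range reaches from the median; such a margin covers the correction alone and says nothing of how accurate either reaction energy is. For this step the coarser estimate is -19.9 kcal/mol, the computed value -21.6 kcal/mol: 1.7 kcal/mol away, outside the coarser rule's margin of 1.1 kcal/mol. By the class's median, -24.4 kcal/mol plus 2.9 kcal/mol, the estimate for this step is -21.5 kcal/mol: a gap of 0.1 kcal/mol to the computed -21.6 kcal/mol, inside the class's margin of 0.2 kcal/mol; on this step the class's rule is the closer of the two.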